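Notes to self on this step, starting from what sits at the reacting atoms in `C[CH:7]=[N+:9]=[N-:6].CC(=O)[C:5]1=[CH:1]C(=O)C=CC1=O>>CC(=O)[C@:5]12C(=O)C=CC(=O)[C@H:1]1[N:6]=[N:9][C@@H:7]2C`. On the left, C7 is the carbon end of diazoethane and carries a methyl group and one hydrogen. N9 is the central nitrogen, drawn with the formal positive charge, and N6 is the terminal nitrogen, drawn with the formal negative charge. The other molecule on the left is a para-benzoquinone with an acetyl group on C5, and C5 and C1 are the two ring carbons joined by the double bond that reacts. Besides C1, the neighbours of C5 are the acetyl carbonyl carbon and one ring carbonyl carbon. C1 carries one hydrogen, and its other neighbour is the second ring carbonyl carbon.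

The step drawn here, read from left to right, is a 1,3-dipolar cycloaddition of a diazo compound to an alkene.

On the right stands a single molecule with no formal charges. Two bonds form, C7-C5 and N6-C1. C7-N9 drops to a single bond, and C5-C1 drops to a single bond. A five-membered ring closes through C5, C1, N6, N9 and C7, with a double bond drawn between the two nitrogens. This ring shares C5-C1 with the six-membered ring of the quinone, giving a fused bicycle. C5 ends up with four carbon neighbours and no hydrogen. The product is drawn with a defined configuration at each of C5, C1 and C7.

One set of geometries, optimised at B3LYP-D3(BJ)/def2-SVP, serves both levels; all energies are electronic energies in the gas phase; reaction energies are differences between the separate, relaxed molecules of the two sides. At B3LYP-D3(BJ)/def2-SVP this step's reaction energy is -28.2 kcal/mol; at B3LYP-D3(BJ)/def2-TZVP it is -24.1 kcal/mol: a shift of +4.1 kcal/mol. Over 719 counted steps of this class, the same change of level shifts the reaction energy by +4.7 kcal/mol in the median, by +3.8 kcal/mol to +6.3 kcal/mol in eight of ten; this step, one of those counted, lies inside that span. With a further step of this class in hand, its reaction energy at B3LYP-D3(BJ)/def2-SVP plus 4.7 kcal/mol stands for the one at B3LYP-D3(BJ)/def2-TZVP; the margin is 1.6 kcal/mol, that span's farthest reach from its median; such a margin covers the move from one level to the other and says nothing of the error left at the second. On this step: -28.2 kcal/mol plus 4.7 kcal/mol gives -23.5 kcal/mol; at B3LYP-D3(BJ)/def2-TZVP the calculation gives -24.1 kcal/mol; 0.6 kcal/mol apart, inside the margin. B3LYP-D3(BJ)/def2-TZVP puts this step's reaction energy too high: on the same geometries ωB97M-V/def2-TZVP gives -35.7 kcal/mol.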